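`C[C:7](=[S:4])[O:1][c:6]1cccc(-c2ccc(C#N)cc2)c1`

I start with the drawing. C7 carries a methyl group, a double bond to S4 and a single bond to O1. O1 sits on C6, a carbon of a benzene ring. That ring bears a second benzene ring meta to C6, and the second ring has a cyano group para to the link between them. Now the whole step: `C[C:7](=[S:4])[O:1][c:6]1cccc(-c2ccc(C#N)cc2)c1>>C[C:7]([S:4][c:6]1cccc(-c2ccc(C#N)cc2)c1)=[O:1]`. I read off the changes. C6-S4 forms and C6-O1 breaks. In the drawing, O1-C7 rises to a double bond and C7-S4 drops to a single bond. As drawn, from left to right, this step is a 1,3 shift of an aryl group from oxygen to sulfur in O-aryl thiono compounds.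

I have two questions. How high is the barrier? And how far does that number differ from level to level? The saddle point and the minima on both sides were optimised at B3LYP-D3(BJ)/def2-SVP. Every other level I take is a single point on those structures. Unless something else is named, barriers are counted from the reactant at its lowest located minimum and given in electronic energy, in the gas phase, at B3LYP-D3(BJ)/def2-SVP.

I begin at the level of the optimisation, with a barrier of 41.7 kcal/mol in electronic energy above the reactant at its lowest located minimum at B3LYP-D3(BJ)/def2-SVP in the gas phase. For the overall step I note a reaction energy that comes to -11.4 kcal/mol in electronic energy between the reactant and the product, each at its lowest located minimum at B3LYP-D3(BJ)/def2-SVP in the gas phase.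

I take PBE0-D3(BJ)/def2-TZVP next. Here I write down a barrier of 40.4 kcal/mol in electronic energy above the reactant at its lowest located minimum at PBE0-D3(BJ)/def2-TZVP//B3LYP-D3(BJ)/def2-SVP in the gas phase. The overall step stands at a reaction energy that comes to -13.8 kcal/mol in electronic energy between the reactant and the product, each at its lowest located minimum at PBE0-D3(BJ)/def2-TZVP//B3LYP-D3(BJ)/def2-SVP in the gas phase. Set against B3LYP-D3(BJ)/def2-SVP, PBE0-D3(BJ)/def2-TZVP//B3LYP-D3(BJ)/def2-SVP lowers the barrier, counted from the reactant at its lowest located minimum, by 1.3 kcal/mol; both barriers are in electronic energy in the gas phase.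

On to M06-2X/6-31G(d). The calculation arrives at a barrier of 47.4 kcal/mol in electronic energy above the reactant at its lowest located minimum at M06-2X/6-31G(d)//B3LYP-D3(BJ)/def2-SVP in the gas phase. Beside it I put a reaction energy that comes to -9.2 kcal/mol in electronic energy between the reactant and the product, each at its lowest located minimum at M06-2X/6-31G(d)//B3LYP-D3(BJ)/def2-SVP in the gas phase. Set against B3LYP-D3(BJ)/def2-SVP, M06-2X/6-31G(d)//B3LYP-D3(BJ)/def2-SVP raises the barrier, counted from the reactant at its lowest located minimum, by 5.7 kcal/mol; both barriers are in electronic energy in the gas phase.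

Its partner with the other basis set is M06-2X/6-311+G(d,p). This single point yields a barrier of 45.6 kcal/mol in electronic energy above the reactant at its lowest located minimum at M06-2X/6-311+G(d,p)//B3LYP-D3(BJ)/def2-SVP in the gas phase. For the overall step I record a reaction energy that comes to -11.4 kcal/mol in electronic energy between the reactant and the product, each at its lowest located minimum at M06-2X/6-311+G(d,p)//B3LYP-D3(BJ)/def2-SVP in the gas phase. Set against B3LYP-D3(BJ)/def2-SVP, M06-2X/6-311+G(d,p)//B3LYP-D3(BJ)/def2-SVP raises the barrier, counted from the reactant at its lowest located minimum, by 3.9 kcal/mol; both barriers are in electronic energy in the gas phase.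

Now ωB97X-D/def2-SVP, which keeps the basis set of the optimisation. I get a barrier of 45.9 kcal/mol in electronic energy above the reactant at its lowest located minimum at ωB97X-D/def2-SVP//B3LYP-D3(BJ)/def2-SVP in the gas phase. The overall step comes with a reaction energy that comes to -10.9 kcal/mol in electronic energy between the reactant and the product, each at its lowest located minimum at ωB97X-D/def2-SVP//B3LYP-D3(BJ)/def2-SVP in the gas phase. Set against B3LYP-D3(BJ)/def2-SVP, ωB97X-D/def2-SVP//B3LYP-D3(BJ)/def2-SVP raises the barrier, counted from the reactant at its lowest located minimum, by 4.2 kcal/mol; both barriers are in electronic energy in the gas phase.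

One level remains, ωB97M-V/def2-TZVP. I read a barrier of 43.4 kcal/mol in electronic energy above the reactant at its lowest located minimum at ωB97M-V/def2-TZVP//B3LYP-D3(BJ)/def2-SVP in the gas phase. Next to that stands a reaction energy that comes to -12.6 kcal/mol in electronic energy between the reactant and the product, each at its lowest located minimum at ωB97M-V/def2-TZVP//B3LYP-D3(BJ)/def2-SVP in the gas phase. Set against B3LYP-D3(BJ)/def2-SVP, ωB97M-V/def2-TZVP//B3LYP-D3(BJ)/def2-SVP raises the barrier, counted from the reactant at its lowest located minimum, by 1.7 kcal/mol; both barriers are in electronic energy in the gas phase.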